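In `[CH:4]#[N+:8][S-:3]` the carbon C4 carries one hydrogen as its only substituent and is triple-bonded to N8, which carries the formal positive charge. N8 is bonded to S3, the end atom of the chain, which carries the formal negative charge. In `O=C(OCc1ccccc1)[CH:6]=[CH2:9]` the double bond joins C6 and C9. C6 bears one hydrogen and the benzyl ester group, while C9 is a methylene end with two hydrogens.

Which atoms of the one molecule can meet which atoms of the other? The chain S3, N8, C4 has two ends and the alkene has two carbons, so there are two ways to close a ring. Each product is drawn with a five-membered ring that holds sulfur and nitrogen side by side.

One way is the substituted carbon at sulfur path: `[CH:4]#[N+:8][S-:3].O=C(OCc1ccccc1)[CH:6]=[CH2:9]>>O=C(OCc1ccccc1)[C@@H:6]1[S:3][N:8]=[CH:4][CH2:9]1`. Here C4-C9 forms and S3-C6 forms, and the ester-bearing carbon ends up bonded to sulfur. The other way is the substituted carbon at carbon path: `[CH:4]#[N+:8][S-:3].O=C(OCc1ccccc1)[CH:6]=[CH2:9]>>O=C(OCc1ccccc1)[C@@H:6]1[CH:4]=[N:8][S:3][CH2:9]1`. Here C4-C6 forms and S3-C9 forms, and the ester-bearing carbon ends up bonded to C4. The ring atoms are the same in both products, C4, N8, S3, C6 and C9, and only their sequence differs. Both paths have this in common: C6-C9 drops to a single bond and C4-N8 drops to a double bond. In both transition states the ester carbonyl group is s-trans to the C6-C9 double bond.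

Which of the two should have the lower barrier? From the structures alone, the forecaster reasoned that the filled orbital of the dipole would meet the empty orbital of the alkene. The forecaster expected that empty orbital to be largest at C9. The forecaster thought that the small carbon end C4 would couple best to C9. S3 would then be left to close onto C6. The forecaster argued that the long bond to sulfur would tolerate the ester group beside it. The reverse pairing would give up the contact between C4 and C9. The forecaster expected that the substituted carbon at sulfur path would have the lower barrier, and it guessed a margin between the two paths.

The level is ωB97M-V/def2-TZVP//B3LYP-D3(BJ)/def2-SVP in the gas phase and the energies are given in electronic energy, unless something else is named; a barrier is counted from the separated molecules. The blind forecast that the substituted carbon at sulfur path would have the lower barrier does not hold: the barrier in electronic energy above the separated molecules at ωB97M-V/def2-TZVP//B3LYP-D3(BJ)/def2-SVP in the gas phase on the substituted carbon at carbon path, 2.6 kcal/mol, is lower than that on the substituted carbon at sulfur path, 5.3 kcal/mol. On the size of the gap, the blind forecast of 2.0 kcal/mol for the gap by which the substituted carbon at sulfur path would lie below the other, both barriers taken in electronic energy above the separated molecules at ωB97M-V/def2-TZVP//B3LYP-D3(BJ)/def2-SVP in the gas phase, came out 4.7 kcal/mol too large.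

What do the two saddle points look like? Two bonds form on each path, and each of them has its own length and its own progress. By bond order is meant the Wiberg bond order in the IAO basis, at B3LYP-D3(BJ)/def2-SVP. One saddle point has C4-C9 at 2.23 Å and S3-C6 at 2.91 Å at the transition state of the substituted carbon at sulfur path. By bond order, C4-C9 has covered 28% of the way to its product bond order, and S3-C6 has covered 19% of the way to its product bond order.

The other saddle point has C4-C6 at 2.27 Å and S3-C9 at 2.63 Å at the transition state of the substituted carbon at carbon path. By the same count, C4-C6 has covered 27% of the way to its product bond order, and S3-C9 has covered 33% of the way to its product bond order.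

Where do these structures stand along the reaction? The transition state is early in both paths.

What is the standing of the two paths? The substituted carbon at carbon path is favoured over the substituted carbon at sulfur path, of the paths computed. In figures, the barrier in electronic energy above the separated molecules at ωB97M-V/def2-TZVP//B3LYP-D3(BJ)/def2-SVP in the gas phase of the substituted carbon at sulfur path lies 2.7 kcal/mol above that of the substituted carbon at carbon path.

The products differ in the neighbours of the ester-bearing carbon: S3 in one ring, C4 in the other. Turning to their energies, the reaction energy in electronic energy between the separate, relaxed molecules of the two sides at ωB97M-V/def2-TZVP//B3LYP-D3(BJ)/def2-SVP in the gas phase on the substituted carbon at sulfur path, -53.5 kcal/mol, is lower than that on the substituted carbon at carbon path, -52.2 kcal/mol.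

One more pair of barriers comes from the level that supplied the geometries. For the one path the calculation has a barrier of -0.3 kcal/mol in electronic energy above the separated molecules at B3LYP-D3(BJ)/def2-SVP in the gas phase on the substituted carbon at sulfur path. For the other it has a barrier of -1.3 kcal/mol in electronic energy above the separated molecules at B3LYP-D3(BJ)/def2-SVP in the gas phase on the substituted carbon at carbon path.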